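What is known before any calculation, and what has to be found? The forecaster could see the structures and the bonds that change. It could see no number from the calculation.

The step as drawn is `S[c:3]1n[c:10]([O:9][CH2:8][CH:4]=[CH2:1])[cH:11][c:2](Cc2cccc3ccccc23)[n:7]1>>S[C:3]1=N[C:10](=[O:9])[C@@H:11]([CH2:1][CH:4]=[CH2:8])[C:2](Cc2cccc3ccccc23)=[N:7]1`. As drawn, the step is the Claisen rearrangement of an allyl aryl ether.

In the reactant, O9 joins ring carbon C10 to C8 of an allyl group, and C1 is the far end of that group's double bond. C11 carries a hydrogen and stands between C10 and C2. Between the two drawings, C1-C11 forms and C8-O9 breaks. O9-C10 becomes a double bond, C4-C8 becomes double, and C1-C4 becomes a single bond. In the ring, C2-N7 rises to a double bond, while C10-C11, C11-C2 and N7-C3 drop to single bonds. What these drawings leave open is the height of the barrier and the shape of the transition state.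

The forecaster reasoned that the main cost would be the lost aromatic character of the ring. It expected this ring to pay somewhat less of that cost than a benzene ring would. It reasoned that the ring nitrogens should stabilise the developing carbonyl and lower the barrier a little further. It thought the thiol group and the naphthylmethyl group would contribute only mildly.

The forecaster pictured a dissociative transition state with bond breaking ahead of bond making. It reasoned that the good leaving character of the oxygen should favour this. It expected C8-O9 to be stretched and C1-C11 to remain longer.

How high is the barrier? The terms of the answer have to be fixed first. The scale is gas-phase electronic energy, from the path's first minimum, unless noted. A neural network potential named OrbMol v2 produced both energies and geometries.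

The calculation arrives at a 41.1 kcal/mol barrier. The blind guess of 35.5 kcal/mol for the barrier lies 5.6 kcal/mol under the calculated value. The path was traced from a single initial conformer.

How do the two sides of the step compare? The computed figure is a reaction energy that comes to 9.5 kcal/mol between the minima at either end.

Next comes the saddle point itself, and a measure is needed for its bonds. Wiberg bond orders come from GFN2-xTB.

What does the ring look like there? The transition state carries a bond order of 1.19 for C10-C11 at the saddle and a bond order of 1.24 for C11-C2. Around N7 the computed values are a bond order of 1.52 for C2-N7 and a bond order of 1.25 for N7-C3. At the oxygen and the allyl carbons there are a bond order of 1.44 for O9-C10, a bond order of 1.46 for C4-C8 and a bond order of 1.48 for C1-C4.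

How far has the breaking bond stretched? The saddle point has a bond order of 0.33 for C8-O9. The optimised structures give C8-O9 of length 1.44 Å at the start of the path and a C8-O9 distance of 2.04 Å at the saddle point. The forecast of 2.12 Å for C8-O9 is 0.08 Å longer than the calculated value.

That leaves the bond that forms. The computed structure has a bond order of 0.34 for C1-C11. The geometries place a C1-C11 distance of 1.55 Å in the path's last minimum beside C1-C11 at 2.18 Å at the transition state. The forecast of 2.35 Å for C1-C11 is 0.17 Å longer than the calculated value. The potential approximates ωB97M-V with def2-TZVPD. To match DFT on similar steps, the energy of the saddle point was lowered by three tenths of a kcal/mol.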